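The drawing `CO[C:1]1=[C:8](OC)[C@H:5](c2ccoc2)[C:2]1=O>>CO[C:1](/[C:8](OC)=[CH:5]\c1ccoc1)=[C:2]=O` starts from a four-membered ring, a cyclobutenone. C1 and C8 are the two alkene carbons of that ring, and each carries a methoxy group. C2 is the ring carbonyl carbon, joined to C1 on one side and to C5 on the other. C5 is the one ring carbon with a hydrogen; it also bears the furan ring, attached through the third position of the furan, and it is a stereocentre as drawn. Oxygen sits on three of the ring carbons, and the remaining one holds the furan ring.

Now read across the arrow to `CO[C:1](=[C:2]=O)/[C:8](=[CH:5]\c1ccoc1)OC`. The four-membered ring is gone, and the chain that remains runs C2, C1, C8, C5. One ring bond must go for that: C2-C5 breaks. C2 keeps its oxygen and becomes the middle carbon of a ketene, so C2-C1 rises to a double bond. At the other end of the chain, C8-C5 rises to a double bond, which gives an alkene with a methoxy group on C8 and the furan ring on C5. Between them, C1-C8 drops to a single bond.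

Nothing is added and nothing leaves: reactant and product are isomers, and the furan ring and both methoxy groups come through unchanged as drawn. This is the electrocyclic opening of a cyclobutenone to a vinylketene. C1 keeps its methoxy group and now stands directly on the ketene, while C8 holds its methoxy group on the alkene. How high is the barrier to this opening?

Energies are electronic, at B3LYP-D3(BJ)/def2-SVP; the barrier is counted from the minimum at the reactant end of the path; each number in a solvent rests on single points at the gas-phase geometries and is set against the gas phase; 0.5 kcal/mol or less counts as about the same. The calculation finds a barrier of 25.9 kcal/mol in the gas phase for the ring opening. The conductor-like model raises the barrier by 1.4 kcal/mol in acetonitrile and raises it by 0.8 kcal/mol in toluene. SMD raises the barrier by 1.5 kcal/mol in acetonitrile and raises it by 1.1 kcal/mol in toluene. The conductor-like model and SMD lie within 0.5 kcal/mol of each other in the barrier, for each solvent. The charges are IAO charges. The labelled atoms are C1, C2, C5 and C8, the ring carbons of the reactant as drawn, and the bonds that change at them are C2-C5, C2-C1, C8-C5 and C1-C8. Signs aside, the labelled atoms bear 0.12 e more charge at the transition state than at the reactant end of the path. Take 100 steps computed alike whose labelled atoms bear over 0.10 e more charge, signs aside, at the transition state: acetonitrile in the conductor-like model lowers the barrier in 64 of them, leaves it about the same in 20 and raises it in 16; this step is among the 16 with the higher barrier; in SMD acetonitrile raises this step's barrier.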